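The bonds to make and break, by their atom labels, stand in this reaction: `C1=[N:9][C@H:3]2C[C@H:2]2O1>>C1=[N+:9]=[C-:3]C[CH2:2]O1`. A carbon-hydrogen bond forms, a carbon-carbon bond breaks, a carbon-hydrogen bond breaks and a carbon-nitrogen single bond becomes a double bond: this pattern the step shares with the other members of its class, steps that start from one molecule, all from two public data sets, all recomputed alike. The class takes in which changing bonds share an atom and leaves out all else in a structure; in size the members go up to 10 non-hydrogen atoms. C2-H3 has to be made, C3-H3 and C2-C3 have to be broken, and N9-C3 rises to a double bond. H3 starts on C3 and ends on C2, the atom at the other end of the bond that is lost. The reactant is a fused pair of rings with no formal charge on any atom. A five-membered ring of C2, C3, N9, one further carbon and one oxygen shares the C2-C3 edge with a three-membered carbon ring, whose third corner is a methylene group. N9 carries a double bond to the further carbon, which bears one hydrogen and the ring oxygen. C3 carries N9, H3, the methylene group and C2. C2 carries the ring oxygen, the methylene group, C3 and one hydrogen of its own. In the product a single six-membered ring has taken the place of the fused pair. C2 is now a methylene group of its own, and C3 bears no hydrogen and a formal negative charge. N9 has a formal positive charge and two double bonds, one of them to C3. The two charges sit on neighbouring atoms and cancel. The geometries come from B3LYP-D3(BJ)/def2-SVP; the barriers, electronic energies in the gas phase, count from the minimum at the reactant end of the path. 67.3 kcal/mol at B3LYP-D3(BJ)/def2-SVP, 67.5 kcal/mol at ωB97M-V/def2-TZVP: this step's barrier moves by +0.2 kcal/mol between the two. Over 94 steps of the class, computed alike, that change has a median of +5.3 kcal/mol; its middle eight tenths run from +0.8 kcal/mol to +9.3 kcal/mol: this step lies under the lower end of that span. For a next step of this class computed alike, add the class's median to its barrier at B3LYP-D3(BJ)/def2-SVP and allow 4.5 kcal/mol either way for the barrier at ωB97M-V/def2-TZVP: in the class itself that held for eight of ten or more of the steps. Left as it stands, this step's 67.3 kcal/mol at B3LYP-D3(BJ)/def2-SVP lies 0.2 kcal/mol from its barrier at ωB97M-V/def2-TZVP; the class's median added gives a sum of 72.6 kcal/mol, 5.1 kcal/mol away: outside the allowance; for this one step adding the median widens the miss. This step is itself among the 94 steps counted.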